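What did the forecaster have to go on? The drawn structures, the list of bonds that change, and nothing computed. The reactant is `O=[C:2]([C:5]#[CH:6])[CH2:3][OH:4]`: a carbonyl carbon, C2, bonded to an ethynyl group through C5 and to a hydroxymethyl group through C3. The products are `O=[C:2]=[C:5]=[CH2:6]` and `[O:4]=[CH2:3]`. No length, no bond order and no energy of the saddle point lay before the forecaster.

Which bonds change between these pictures? C6-H4 forms. O4-H4 breaks, and C3-C2 breaks. The reacting atoms H4, O4, C3, C2, C5 and C6 make up a ring of six atoms at the transition state.

How did the forecaster reason toward a barrier? The forecaster argued that an alkyne should be a poor acceptor for a hydrogen atom, since its terminal carbon would have to rehybridise. It reasoned that the cumulated product should be rich in energy. The forecaster thought that the carbonyl group at C2 would weaken the breaking carbon-carbon bond and would only moderate a large intrinsic cost. A high barrier was therefore expected.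

How did it picture the saddle point? The forecaster reasoned that a costly product side should place the transition state close to the products. It expected the carbon-carbon bond to be well stretched there. The hydrogen atom was expected to be somewhat beyond the middle of its transfer, with the oxygen-hydrogen bond lengthened accordingly.

Bond orders (Wiberg, IAO basis) and IAO charges are ours, at B3LYP-D3(BJ)/def2-SVP on the geometries of the data set of Grambow, Pattanaik and Green, as is any energy named at that level. The saddle point and the energies at B97-D3/def2-mSVP are that set's own: electronic energies in the gas phase, each side as the set optimised it, the molecules of a side together as one complex. The set checked that the motion of the imaginary mode fits the bonds that change, and it reports no path followed down from the saddle point.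

What does the hydrogen transfer look like in the optimised structures? The hydroxyl group has O4-H4 measuring 0.98 Å in the reactant. The saddle point shows O4-H4 measuring 1.27 Å at the transition state, and beside it C6-H4 measuring 1.27 Å. On the oxygen-hydrogen distance: the forecast of 1.25 Å for O4-H4 was 0.02 Å too short, which counts as a hit.

And the carbon-carbon bond? The calculation finds C3-C2 measuring 1.53 Å in the reactant. In the saddle-point geometry one reads C3-C2 measuring 1.89 Å at the transition state. The forecast of 2.10 Å for C3-C2 was 0.21 Å too long.

What do the bond orders say of the same three bonds? The hydrogen atom is held by a C6-H4 bond order of 0.49 and an O4-H4 bond order of 0.39. For the two breaking bonds, the bond order of O4-H4 at the transition state, 0.39, is smaller than that of C3-C2, 0.51. The three bonds that only change their order appear with an O4-C3 bond order of 1.36 at the transition state, a C2-C5 bond order of 1.32 and a C5-C6 bond order of 2.16.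

Do the charges shift on the transferred hydrogen and its two partners? The reactant has H4 with a charge of 0.34 e in the reactant, against H4 with a charge of 0.25 e at the transition state. The oxygen atom appears as O4 with a charge of -0.53 e in the reactant and O4 with a charge of -0.44 e at the transition state. The terminal carbon appears as C6 with a charge of -0.14 e in the reactant and C6 with a charge of -0.22 e at the transition state.

How far has each bond come at the saddle point? Bond by bond: C6-H4 has made 54% of its change in bond order, and O4-H4 has made 53% of its change in bond order. C6-H4 and O4-H4 are about equally far along at the transition state. For the carbon-carbon bond, C3-C2 has made 48% of its change in bond order at the transition state. On average the three forming and breaking bonds stand at 52% of their change in bond order. As to where the saddle point stands between the two sides, the blind forecast that the transition state would be late does not hold: this is a central transition state.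

What marks this structure as a saddle point? Its vibrations include a single imaginary frequency of 937i cm-1.

How do the two sides compare in energy? The step comes with a reaction energy of 6.4 kcal/mol. For the way back there is a 21.9 kcal/mol reverse barrier above the products' complex.

How high is the forward climb? The data set's own energies give a barrier of 28.3 kcal/mol above the reactant. Against that number, the blind forecast of 50.0 kcal/mol for the barrier was 21.7 kcal/mol too high.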